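The methoxy member is `CO[C@:3]1(C)[CH2:2][CH:4]=[N:5]1>>CO/[C:3](C)=[N:5]/[CH:4]=[CH2:2]`, and the acetoxy member is `CC(=O)O[C@:3]1(C)[CH2:2][CH:4]=[N:5]1>>CC(=O)O/[C:3](C)=[N:5]/[CH:4]=[CH2:2]`. The two reactions shown share their class: either one, taken from left to right as drawn, is a four-electron ring opening of a 1-azetine. Both members have the same four-membered ring on the left-hand side, closed by C2, C3, N5 and C4, with a double bond between C4 and N5 and with C3 carrying a methyl group and a group linked through oxygen. On the right-hand side of each stands an open chain, in which N5 joins C3 to C4 and C4 ends in a methylene group at C2. The bond changes are common to both members. C2-C3 breaks, so the ring is gone. C2-C4 rises to a double bond. N5-C3 rises to a double bond. C4-N5 drops to a single bond. The one group that is changed is the group linked through oxygen: methoxy in the methoxy member, acetoxy in the acetoxy member. On each side of each reaction, its oxygen is bonded directly to C3, an atom whose bonds change.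

For both members the reaction energy is taken between the reactant and the product, each at its lowest located minimum, right-hand side less left-hand side; the reaction energies compared are electronic ones, for the gas phase; a difference of 1.0 kcal/mol or less is too close to call; above that, the lower reaction energy is the more negative or less positive one; reactants and products keep the structures optimised at B3LYP-D3(BJ)/def2-SVP, at whichever level their energy is computed. For the reaction energy at M06-2X/def2-TZVP the calculation returns -17.7 kcal/mol for the methoxy member and -6.9 kcal/mol for the acetoxy member; the difference comes to 10.8 kcal/mol, and the lower value belongs to the methoxy member. The reaction energies at ωB97M-V/def2-TZVP are -15.5 kcal/mol (the methoxy member) and -4.7 kcal/mol (the acetoxy member); the two differ by 10.8 kcal/mol, with the methoxy member the lower. The acetoxy member's reaction energy less the methoxy member's equals the energy of an exchange on paper, in which the acetoxy member's reaction runs forwards and the methoxy member's backwards. As the level changes, the methoxy member's reaction energy shifts by +2.2 kcal/mol, the acetoxy member's by +2.2 kcal/mol; the difference is +10.8 kcal/mol both times: unchanged to the tenth. Within the class (399 counted pairs from 336 reactions), a pair's difference changes by a median of 0.2 kcal/mol, against 2.1 kcal/mol for a reaction energy alone, both as sizes; in eight pairs out of ten the change is 0.6 kcal/mol or less; 296 pairs can be ranked at M06-2X/def2-TZVP, and at ωB97M-V/def2-TZVP the ranking is unchanged in 273, reversed in none and lost, as too close, in 23; this pair is part of that count. If a further pair from the class is to be judged, carry the difference at M06-2X/def2-TZVP over unchanged; eight times out of ten the difference at ωB97M-V/def2-TZVP lies within 0.6 kcal/mol of that; the lower member stays the lower in 273 of 296 pairs that can be ranked; single reaction energies are shifted at least twice as much, 2.1 kcal/mol against 0.2 kcal/mol in the median; whether either level is right in itself, these counts do not say. The rule holds exactly here: the difference is the same to the tenth at both settings; the ranking is the same both times: the methoxy member lies lower at M06-2X/def2-TZVP and at ωB97M-V/def2-TZVP.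

How often such an estimate holds was counted on some computed cases of the class; for further cases it may hold less often.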